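Notes to self on `COC[C:4]1=[CH:9][CH:7]=[CH:8][C@H:1]1[SiH3:3]>>COC[C@:4]1([SiH3:3])[CH:9]=[CH:7][CH:8]=[CH:1]1`. Si3-C4 has to form and Si3-C1 has to break, in the same step: the silicon group moves from C1 to its ring neighbour C4. Around the ring, C4-C9 drops to a single bond and C7-C8 drops to a single bond, while C1-C8 rises to a double bond and C9-C7 rises to a double bond.

Now the twin reaction, `CO[C:4]1=[CH:9][CH:7]=[CH:8][C@@H:1]1[SiH3:3]>>CO[C@@:4]1([SiH3:3])[CH:9]=[CH:7][CH:8]=[CH:1]1`. Same ring, same labels, same two bonds at silicon. The one thing changed is the group on C4: methoxymethyl in the reaction above, methoxy here. C4 gains a bond in this step: the varied group stands directly on a reacting atom. In the methoxy member the oxygen is bonded to C4 itself; in the methoxymethyl member a methylene carbon stands between that oxygen and C4.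

Open questions for later me: how high is the barrier in each member, and what does the swap on C4 do to it? How long are Si3-C4 and Si3-C1 at each transition state? What charge sits on C4? Where does each member end up relative to its reactant?

Ground rules for the energies: here the level is ωB97M-V/def2-TZVP//B3LYP-D3(BJ)/def2-SVP in the gas phase, energies are told in electronic energy and a barrier is measured from the reactant at its lowest located minimum, save where something else is named. On the barrier itself, from the methoxy member to the methoxymethyl member the barrier in electronic energy above the reactant at its lowest located minimum at ωB97M-V/def2-TZVP//B3LYP-D3(BJ)/def2-SVP in the gas phase goes down by 7.2 kcal/mol, from 19.3 kcal/mol to 12.1 kcal/mol.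

Next, the two saddle points, bond by bond. By bond order is meant the Wiberg bond order in the IAO basis, by charge the IAO charge, at B3LYP-D3(BJ)/def2-SVP. The group stands on C4. The next bond to ask about is Si3-C4. How long is that new bond at each transition state? Si3-C4 at the transition state of the methoxymethyl member, 2.19 Å, is longer than that bond at the transition state of the methoxy member, 2.13 Å. Then the bond on the neighbouring atom: how long is Si3-C1? Si3-C1 at the transition state of the methoxy member, 2.24 Å, is longer than that bond at the transition state of the methoxymethyl member, 2.15 Å.

Now each member on its own, both distances side by side. Si3-C1 at the transition state of the methoxymethyl member, 2.15 Å, is shorter than Si3-C4, 2.19 Å. How far has each bond come there? Si3-C1 and Si3-C4 are about equally far along at the transition state of the methoxymethyl member, and the transition state of the methoxymethyl member is central. Over to the methoxy member. Si3-C4 at the transition state of the methoxy member, 2.13 Å, is shorter than Si3-C1, 2.24 Å, and the transition state of the methoxy member is late.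

Charge next, at the atom that carries the group: the charge on C4 at the transition state of the methoxymethyl member, -0.09 e, is more negative than that at the transition state of the methoxy member, 0.09 e. For the other two reacting atoms, the two members are about the same in the charge on Si3 and the charge on C1, all at the transition state.

And the end of the step, with the product `COCC1([SiH3])C=CC=C1` on one side and `COC1([SiH3])C=CC=C1` on the other: the reaction energy in electronic energy between the reactant and the product, each at its lowest located minimum at ωB97M-V/def2-TZVP//B3LYP-D3(BJ)/def2-SVP in the gas phase for the methoxymethyl member, 2.1 kcal/mol, is lower than that for the methoxy member, 14.1 kcal/mol.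

Back to the barriers once more: the barrier in electronic energy above the reactant at its lowest located minimum at B3LYP-D3(BJ)/def2-SVP in the gas phase for the methoxy member, 20.9 kcal/mol, is higher than that for the methoxymethyl member, 13.9 kcal/mol.

Does the Si3-C1 distance at the transition state go along with the barrier in this pair?

In this pair the lower barrier in electronic energy above the reactant at its lowest located minimum at ωB97M-V/def2-TZVP//B3LYP-D3(BJ)/def2-SVP in the gas phase goes with the shorter Si3-C1 distance at the transition state.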